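Question: for `CCOC(=O)[C:1](COC/[CH:2]=[CH:8]/[CH:3]=[CH2:5])=[CH2:7]>>CCOC(=O)[C@:1]12COC[C@H:2]1[CH:8]=[CH:3][CH2:5][CH2:7]2`, which bonds are made and broken, and how high is the barrier of the step?

Answer: C5-C7 and C2-C1 form, and these two are the only new bonds. No bond breaks outright. C7-C1 drops to a single bond, C8-C2 drops to a single bond, C5-C3 drops to a single bond, and C3-C8 rises to a double bond.

The structures show where these changes come from. The reactant `[CH2:5]=[CH:3]/[CH:8]=[CH:2]/COC[C:1](=[CH2:7])C(=O)OCC` holds a diene running over C2, C8, C3 and C5, with C5 as its methylene end. C1 and C7 make up a separate alkene, in which C7 is a methylene end and C1 bears the ethyl ester group. A tether of a methylene, an oxygen atom and a further methylene runs from C1 to C2, so the two carbons of C2-C1 already belong to one molecule. The step is therefore an intramolecular Diels-Alder reaction: each end of the diene takes up one end of the alkene, C5 at C7 and C2 at C1.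

In the product `CCOC(=O)[C@@:1]12[CH2:7][CH2:5][CH:3]=[CH:8][C@@H:2]1COC2`, C1, C2, C8, C3, C5 and C7 make a six-membered ring. C1, C2 and the tether make a five-membered ring with the oxygen atom in it, and the two rings share C2-C1. C1 now has four carbon neighbours: the ester carbon, C7, C2 and the tether methylene. C3-C8 is the one carbon-carbon double bond in the product. The transition state of the calculation has the shape cis, with the ester carbonyl group s-cis to the reacting double bond C7-C1. What remains is the height of the barrier.

No structure was relaxed in a solvent: each number there rests on single points at the gas-phase geometries and is set against the gas phase; energies are electronic, at B3LYP-D3(BJ)/def2-SVP, the barrier counted from the minimum at the reactant end of the path; 0.5 kcal/mol or less counts as about the same. For this ring closure the calculation finds a barrier of 15.4 kcal/mol in the gas phase. For acetonitrile, the conductor-like model lowers the barrier by 0.2 kcal/mol; SMD lowers it by 0.2 kcal/mol: both count as about the same as in the gas phase. The ester group stays on C1 from one end of the step to the other. For toluene, the conductor-like model lowers the barrier by 0.1 kcal/mol; SMD lowers it by 0.3 kcal/mol: both count as about the same as in the gas phase. Acetonitrile and toluene leave the barrier about where the other does, 0.1 kcal/mol apart, both in the conductor-like model. By charge is meant the IAO charge. The labelled atoms are C1 and C7 of the alkene and C2, C8, C3 and C5 of the diene: at them C5-C7 and C2-C1 form, C3-C8 rises to a double bond, and C5-C3, C8-C2 and C7-C1 each drop to a single bond. The labelled atoms bear about as much charge, whatever its sign, at the transition state as at the reactant end of the path. Take 100 steps computed alike whose labelled atoms bear about as much charge, signs aside, at the transition state: acetonitrile in the conductor-like model lowers the barrier in 46 of them, leaves it about the same in 36 and raises it in 18; this step is among the 36 with about the same barrier; in SMD acetonitrile leaves this step's barrier about the same.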